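Notes to self, structures first: `Clc1cc(c([c:4]c1)OC[CH:3]=[CH2:5])[C@@H]1N(N=C(C1)c1ccc(F)cc1)C(C)=O>>c1[c:4]2c(OC[C@@H:3]2[CH2:5])c(cc1Cl)[C@@H]1N(C(=O)C)N=C(c2ccc(cc2)F)C1`. C4 carries the radical on the arene, and the ring carbon beside it bears the ether oxygen. A methylene joins that oxygen to C3, and C3 is double-bonded to the terminal C5. The carbon on the other side of the oxygen-bearing carbon holds the five-membered ring with two nitrogens, which carries an acetyl group and a fluorophenyl group. A chlorine sits on the arene too. C3-C4 forms and C5-C3 falls to a single bond. In the product a new five-membered ring holds the oxygen, and the radical sits on the terminal methylene.

The step is an attack of an aryl radical on an allyl group that makes a five-membered ring.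

The forecaster reasoned that the aryl radical would be very reactive because its unpaired electron would sit in an in-plane orbital. The forecaster expected the new bond to be much stronger than the pi bond lost, so the step should be strongly exothermic and the transition state early. The forecaster thought the short tether would cost something in bending the alkene toward C4. The forecaster expected a small entropy penalty for freezing the allyl rotations on top of the electronic barrier. The forecaster concluded that the early transition state should leave the forming C3-C4 bond long, and that the five-membered ring should keep it from being very long.

Now the geometries. The alkene in the reactant has a C5-C3 distance of 1.32 Å at the path's start. The optimised transition state has C3-C4 of length 2.31 Å in the transition state, alongside C5-C3 measuring 1.34 Å in the transition state. On the new bond, the forecast of 2.32 Å for C3-C4 is 0.01 Å longer than the calculated value. The product shows a C3-C4 separation of 1.52 Å at the product end, with C5-C3 at 1.48 Å at the end of the path.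

How high is the step? Energies and coordinates were produced by OrbMol v2, a neural network potential. Counting starts at the minimum at the start of the path, with gas-phase free energy (low modes treated after Grimme, 298 K, 1 atm). For this closure the calculation arrives at a barrier that comes to 3.0 kcal/mol. The blind forecast of 7.0 kcal/mol for the barrier lies 4.0 kcal/mol over the calculated value. The product side comes with a reaction energy of -34.2 kcal/mol between the path's two minima. The barrier comes from one starting conformer. The potential stands in for ωB97M-V with def2-TZVPD.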